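`[H]/N=[C-:4]\[NH+:8]=[N:5]/C.[CH4:9]`

The bonds to be made are C9-C4 and N5-H9, the one to be broken is C9-H9, and N8-N5 is the double bond in question: `[H]/N=[C-:4]\[NH+:8]=[N:5]/C.[CH4:9]>>[H]/N=[C:4](\[NH:8][NH:5]C)[CH3:9]`. A carbon-carbon bond forms, a hydrogen-nitrogen bond forms, a carbon-hydrogen bond breaks and a nitrogen-nitrogen double bond becomes a single bond: this step and the other members of its class, steps that start from two molecules, taken from a public data set and computed anew, share this pattern of bonds. For the class it counts which bonds change and which of them share an atom, nothing else in the molecules; no member has more than 9 non-hydrogen atoms. One partner is an open chain of five non-hydrogen atoms. At one end stands an unlabelled nitrogen that bears a hydrogen and is joined by a double bond to C4. C4 has no hydrogen; it carries the formal negative charge, and its remaining bond goes to N8. N8 bears a hydrogen and the formal positive charge, and it is joined by a double bond to N5. N5 has no hydrogen and carries a methyl group, which closes the chain. The two atoms of the chain that take up new bonds, C4 and N5, stand on either side of N8. The other partner is methane, with C9 as its carbon and H9 as one of its four hydrogens. In the step C9-H9 breaks, C9-C4 forms, N5-H9 forms, and N8-N5 drops to a single bond. The product is neutral as drawn: C4 now bears a methyl group, and N5 now bears the former H9 beside its own methyl group and N8. On geometries from B3LYP-D3(BJ)/def2-SVP throughout: electronic energies in the gas phase, with barriers from the separated molecules. At B3LYP/def2-SVP this step's barrier is 25.9 kcal/mol, at B3LYP-D3(BJ)/def2-SVP 22.0 kcal/mol: a move by -3.9 kcal/mol. Of its class 44 steps are computed alike: for them that move has a median of -5.6 kcal/mol, and eight of ten lie between -6.8 kcal/mol and -4.4 kcal/mol: this step lies over the upper end of that span. What carries over to a next step computed alike is the barrier at B3LYP/def2-SVP plus the class's median, with an allowance of 1.2 kcal/mol, as an estimate of the barrier at B3LYP-D3(BJ)/def2-SVP: in the class itself that held for eight of ten or more of the steps. With nothing added this step's barriers at B3LYP/def2-SVP and at B3LYP-D3(BJ)/def2-SVP lie 3.9 kcal/mol apart; adding the median gives 20.3 kcal/mol and leaves 1.7 kcal/mol: outside the allowance. The 44 steps counted include this step.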